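Which bonds are new on the product side of `O=[C:3]=[C:5](F)F.FC(F)(F)[C:6]#[CH:7]>>O=[C:3]1[C:5](F)(F)[CH:7]=[C:6]1C(F)(F)F`, which are gone, and what sits at the atoms that react?

C5 of the ketene carries two fluorine atoms and a double bond to C3, and C3 carries a double bond to the oxygen atom. C6 of the alkyne carries the trifluoromethyl group, and C7, at the other end of the triple bond, carries a hydrogen atom. The step drawn here, read from left to right, is a [2+2] cycloaddition of a ketene with an alkyne to a cyclobutenone.

The left side holds two open-chain molecules, and the right side holds one, the cyclobutenone. Its ring has four carbon atoms. Two bonds form. C5-C7 joins the carbon with the two fluorine atoms to the hydrogen-bearing end of the alkyne, and C3-C6 joins the carbonyl carbon to the alkyne carbon with the trifluoromethyl group. No bond breaks as drawn. C5-C3 drops to a single bond, and C6-C7 drops to a double bond. In the product, C5 has four single bonds: two to fluorine, one to C3 and one to C7. C5 and C6 stand across the ring from each other, as do C3 and C7.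

One set of geometries, optimised at B3LYP-D3(BJ)/def2-SVP, serves both levels; the comparison is of electronic energies in the gas phase; each reaction energy is taken between the separate, relaxed molecules of the two sides. This step's reaction energy is -69.5 kcal/mol at B3LYP/def2-SVP and -73.6 kcal/mol at B3LYP-D3(BJ)/def2-SVP; that is a shift of -4.1 kcal/mol. Within the class, over 76 counted steps, the median shift is -5.5 kcal/mol and eight of ten fall between -7.5 kcal/mol and -4.1 kcal/mol; among those counted, this step lies at the upper end of that span. Given a further step of the class, the reaction energy at B3LYP-D3(BJ)/def2-SVP is estimated as the one at B3LYP/def2-SVP less 5.5 kcal/mol, with a margin of 2.0 kcal/mol (how far the span above reaches from its median); what the margin covers is the shift's spread among the counted steps, not the error of either level. Worked on this step, -69.5 kcal/mol less 5.5 kcal/mol makes -75.0 kcal/mol, where B3LYP-D3(BJ)/def2-SVP gives -73.6 kcal/mol, 1.4 kcal/mol away, inside the margin.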